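In `O=[C:7]=[CH:9]F.O=[C:5]=[CH:3]C(F)(F)F>>O=[C:7]1[C@H:9](F)[C:5](=O)[C@@H:3]1C(F)(F)F`, a fluorine atom sits on C9 and a trifluoromethyl group sits on C3, and each of these two carbons also carries one hydrogen. C9 belongs to `O=[C:7]=[CH:9]F`, where it is doubly bonded to C7, and C7 is doubly bonded to oxygen. C3 belongs to `O=[C:5]=[CH:3]C(F)(F)F`, where it is doubly bonded to C5, and C5 is doubly bonded to oxygen. Both starting molecules are therefore ketenes: a terminal carbon with its substituent and hydrogen, and a central carbon with two double bonds and nothing else attached. C7 and C5 are the central carbons, C9 and C3 the terminal ones.

The product `O=[C:7]1[C@H:9](F)[C:5](=O)[C@@H:3]1C(F)(F)F` has a four-membered ring, and the ring atoms run C7, C9, C5, C3 and back to C7. The two carbonyl carbons stand opposite each other in this ring, and so do the two carbons that carry the substituents. Every ring bond joins a carbonyl carbon to a substituted carbon. C9 and C3 are stereocentres in the product as drawn.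

Reading the two sides against each other gives the bond changes. Two bonds form: C9-C5 and C7-C3. Each of them joins the terminal carbon of one ketene to the central carbon of the other. C9-C7 drops to a single bond, and C3-C5 drops to a single bond, so the two former double bonds remain as ring bonds. Both carbon-oxygen double bonds stay as drawn, and the fluorine atom and the trifluoromethyl group keep their places on C9 and C3. The product holds every atom of both ketenes. C9 and C3 end up unbonded to each other, as do C7 and C5. How high is the barrier to this joining of two ketenes?

Energies are electronic, at B3LYP-D3(BJ)/def2-SVP; the barrier is counted from the complex of the two partners; each number in a solvent rests on single points at the gas-phase geometries and is set against the gas phase; 0.5 kcal/mol or less counts as about the same. For this joining of the two ketenes, the calculation arrives at a barrier of 14.7 kcal/mol in the gas phase. For acetonitrile, the conductor-like model lowers the barrier by 7.4 kcal/mol; SMD lowers it by 8.3 kcal/mol. For toluene, the conductor-like model lowers the barrier by 3.8 kcal/mol; SMD lowers it by 3.8 kcal/mol. In the conductor-like model the barrier comes out 3.6 kcal/mol lower in acetonitrile than in toluene. The charges are IAO charges. The labelled atoms are C9 and C3, the carbons bearing fluorine and the trifluoromethyl group, and C7 and C5, the two carbons bearing oxygen; at them C9-C5 forms, C7-C3 forms, C9-C7 drops to a single bond and C3-C5 drops to a single bond. At the transition state the labelled atoms bear about as much charge, signs aside, as at the reactant end of the path. In every 100 steps computed alike whose labelled atoms bear about as much charge, signs aside, at the transition state, acetonitrile in the conductor-like model lowers the barrier in 54, raises it in 13 and leaves it about the same in 33: this step belongs to the 54 with the lower barrier; in SMD acetonitrile lowers this step's barrier.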